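Let us put on the board what the forecaster could see: the reactant `C[C:4](C)=[N+:1](C(N)=O)[O-:9]`, the product `C[C:4]1(C)[O:9][N:1]1C(N)=O`, the list of bonds that change, the method and the medium. What it had no access to was any energy, any length, any charge from the calculation.

We read the drawing ourselves. N1 bears a formal positive charge, O9 a formal negative one, and N1 is doubly bonded to C4. C4 carries two methyl groups, and N1 carries a carboxamide group. In the product O9 is bonded to both N1 and C4, so a three-membered ring has closed. C4-O9 forms, and C4-N1 drops to a single bond. That is the whole step as drawn.

Now the reasoning from the structures alone. The forecaster pictured O9 swinging round toward C4 while the double bond gives up its pi character. It reasoned that N1 must pyramidalise along the way, so that the geometry change should be considerable. The forecaster argued that the two methyl groups would make C4 a weaker electrophile toward the closing oxygen. It thought that the carboxamide group conjugates with N1 in the reactant, and that this conjugation would be weakened in the ring, so that the group should raise the cost of closing. The forecaster concluded that the barrier should be set accordingly, with both substituents counted in. On the look of the saddle point, the forecaster assumed a product about level in energy with the reactant or somewhat above it, and it inferred that the transition state should lie toward the product side. The forecaster expected the new carbon-oxygen contact to be close to its final length there, with N1 already pyramidal, and its committed word for the transition state was late.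

We turn to the calculation, geometry before energy. At the saddle point the optimised structure has C4-O9 measuring 2.00 Å at the transition state, set against C4-O9 measuring 1.42 Å at the product end of the path. For this distance, the blind forecast of 1.90 Å for C4-O9 at the transition state was 0.10 Å too short, which counts as a hit. Even so, the contact is further from its final length than the forecaster suggested in calling it close.

Next we want a scale for how far the bonding has come, and here by bond order is meant the Wiberg bond order in the IAO basis, by charge the IAO charge, at B3LYP-D3(BJ)/def2-SVP. On that scale we find a bond order of 0.41 for C4-O9 at the transition state and a bond order of 1.24 for C4-N1. Read as progress, C4-O9 has covered 19% of the way to its product bond order. The charges go on the board in pairs: C4 carries 0.13 e on C4 at the reactant end of the path and then 0.35 e on C4 at the transition state. O9 has -0.55 e on O9 at the reactant end of the path and -0.55 e on O9 at the transition state. Along the path the bonds change in one stage. The blind forecast that the transition state would be late does not hold: this is an early transition state.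

Now the heights, and we fix our convention before writing any of them: the level is ωB97M-V/def2-TZVP//B3LYP-D3(BJ)/def2-SVP in the gas phase and the energies are given in electronic energy, unless something else is named; a barrier is counted from the minimum at the reactant end of the path. The two ends of the path are separated by a reaction energy of 2.6 kcal/mol in electronic energy between the minima at the two ends of the path at ωB97M-V/def2-TZVP//B3LYP-D3(BJ)/def2-SVP in the gas phase. For the climb we have three methods on one set of geometries. One gives a barrier of 42.5 kcal/mol in electronic energy above the minimum at the reactant end of the path at B3LYP-D3(BJ)/def2-SVP in the gas phase. A second yields a barrier of 41.5 kcal/mol in electronic energy above the minimum at the reactant end of the path at M06-2X/def2-TZVP//B3LYP-D3(BJ)/def2-SVP in the gas phase. The third, the one we take as our reference, has a barrier of 38.8 kcal/mol in electronic energy above the minimum at the reactant end of the path at ωB97M-V/def2-TZVP//B3LYP-D3(BJ)/def2-SVP in the gas phase. Against that number, the blind forecast of 38.0 kcal/mol for the barrier in electronic energy above the minimum at the reactant end of the path at ωB97M-V/def2-TZVP//B3LYP-D3(BJ)/def2-SVP in the gas phase was 0.8 kcal/mol too low, which counts as a hit.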